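`CC[C:7]#[N+:9][O-:4].C[C:6](c1ncco1)=[S:8]`

Trust nothing yet, and start with the ring of five atoms in which the bonds change: C7, N9 and O4 on one side, C6 and S8 on the other. The reaction as drawn is `CC[C:7]#[N+:9][O-:4].C[C:6](c1ncco1)=[S:8]>>CC[C:7]1=[N:9][O:4][C@:6](C)(c2ncco2)[S:8]1`. As drawn, from left to right, this step is a 1,3-dipolar cycloaddition of a nitrile oxide to a thiocarbonyl group.

Check the drawing atom by atom. In `CC[C:7]#[N+:9][O-:4]`, C7 carries the ethyl group and is triply bonded to N9; N9 bears the formal plus charge and O4, bonded to N9, the formal minus charge. In `C[C:6](c1ncco1)=[S:8]`, C6 carries a methyl group and an oxazole ring and is doubly bonded to S8. Two bonds form, C7-S8 and O4-C6, and they close the ring. S8-C6 drops to a single bond. C7-N9 is drawn triple on the left and double on the right. In the drawn product, C6 is a stereocentre bearing O4, S8, the methyl group and the oxazole ring. What is open? How high is the climb, where along the path does its top lie, and do the two new bonds arrive in step? A drawing leaves all that open, so the terms come first.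

What follows is electronic energy at B3LYP-D3(BJ)/def2-SVP in the gas phase, with each barrier counted from the complex of the two partners, wherever nothing else is named. By bond order is meant the Wiberg bond order in the IAO basis, by charge the IAO charge.

Take the two bonds that must form, C7-S8 and O4-C6. What do they measure partway up the climb, and at what energy? 25% of the way along the stretch of the path in which the bonds change, the electronic energy at B3LYP-D3(BJ)/def2-SVP in the gas phase lies 8.0 kcal/mol above the complex of the two partners; C7-S8 measures 2.47 Å (bond order 0.21), O4-C6 measures 2.49 Å (0.13).

Where, then, does the top of the climb lie? The transition state comes at 33% of the stretch of the path in which the bonds change. Is that position early or late, and by which yardstick? Early or late is judged here by the bond orders: on average the two forming bonds have come 25% of their way at the transition state (early under 40%, late over 60%), which makes it early; the place on the way, in per cent of the stretch, is a second measure. And how high is it? The calculation gives a barrier of 8.6 kcal/mol in electronic energy above the complex of the two partners at B3LYP-D3(BJ)/def2-SVP in the gas phase. Beside that stands a barrier of 10.4 kcal/mol in electronic energy above the complex of the two partners at ωB97M-V/def2-TZVP//B3LYP-D3(BJ)/def2-SVP in the gas phase.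

Do C7-S8 and O4-C6 change together or one after the other? Along the path C7-S8 changes before O4-C6. At which point of the path does each reach the middle of its change? C7-S8 is half changed at 45% of the stretch of the path in which the bonds change, and O4-C6 is half changed at 66% of that stretch. Along the path the bonds change in one stage.

Now look beyond the top of the climb. What do C7-S8 and O4-C6 measure there? 76% of the way along the stretch of the path in which the bonds change, the electronic energy at B3LYP-D3(BJ)/def2-SVP in the gas phase lies 6.8 kcal/mol below the complex of the two partners; C7-S8 measures 1.90 Å (bond order 0.88), O4-C6 measures 1.92 Å (0.57). From the point at 76% of that stretch the energy has 18.0 kcal/mol yet to fall to the minimum at the product end of the path. The step has a reaction energy that comes to -24.8 kcal/mol in electronic energy between the minima at the two ends of the path at B3LYP-D3(BJ)/def2-SVP in the gas phase. With the geometries unchanged, a better level, ωB97M-V/def2-TZVP, gives this step a reaction energy of -36.5 kcal/mol.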